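A: Let us be clear about what the forecaster could see. It had the drawn reactant `CCC=C(C)C`, the two products `C=C(C)/C=C\C` and `[H][H]`, the list of bonds that change, and the method. It had no geometry and no energy from the calculation.

B: And the drawn structures say what?

A: With labels the reaction is `C[C:5](=[CH:6][CH2:1]C)[CH3:4]>>C[C:5](/[CH:6]=[CH:1]\C)=[CH2:4].[H][H]`. C1-H1 breaks and C4-H4 breaks. H1-H4 forms. C5-C6 drops to a single bond, while C1-C6 rises to a double bond and C4-C5 rises to a double bond. The reacting atoms make a ring of six at the transition state.

B: How did the forecaster get from there to a barrier?

A: The forecaster reasoned that six electrons reorganise in a cyclic array and that this should count in the reaction's favour. Against that, it reasoned that two strong bonds from carbon to hydrogen would have to be largely broken before the new bond between the hydrogens and the new pi bonds could pay anything back. It expected a clear energetic cost, since two such bonds would be traded for one hydrogen molecule and one extra pi bond. The forecaster weighed the two sides and guessed a barrier much above that of an ordinary pericyclic rearrangement.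

B: And the lengths?

A: The forecaster thought that the methyl group on C1 and the allylic position would weaken C1-H1. It mistook C4, which is allylic too, for a plain methyl carbon, and so reasoned that C4-H4 should be the stiffer bond and stretched by a lesser amount. For H1-H4 it expected a distance close to that of the hydrogen molecule.

B: What about the look of the transition state?

A: The forecaster judged that bond breaking and bond making would both be about equally incomplete, so it guessed a central transition state.

B: Then on to the computed side.

The saddle point and the energies are the RGD1 data set's: electronic energies at B3LYP-D3/TZVP in the gas phase, each side as the set optimised it, each molecule on its own. The set assigned the saddle point to this reaction with a trained classifier and reports no path followed from it at a DFT level. Bond orders (Wiberg, IAO basis) and IAO charges are ours, at B3LYP-D3(BJ)/def2-SVP on the set's geometries.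

A: I begin with the new bond between the two hydrogens. The saddle point shows an H1-H4 distance of 0.91 Å at the transition state. For that distance, the forecast of 0.95 Å for H1-H4 was 0.04 Å too long, which counts as a hit.

B: And the bond at the methyl carbon?

A: The optimised structure has a C4-H4 distance of 1.66 Å. The forecast of 1.45 Å for C4-H4 was 0.21 Å too short.

B: How does its partner at C1 stand beside it?

A: On the two lengths: C1-H1 at the transition state, 1.63 Å, and C4-H4, 1.66 Å, are about the same. The bond orders say this of the pair: C1-H1 and C4-H4 are about equally far along at the transition state.

B: What do the carbon-carbon bonds of the ring look like?

A: The analysis finds a C1-C6 bond order of 1.45 at the transition state, a C5-C6 bond order of 1.42 and a C4-C5 bond order of 1.45.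

B: How far has each of the three forming and breaking bonds come?

A: Bond by bond: H1-H4 has made 58% of its change in bond order, and C1-H1 has made 65% of its change in bond order. Over all of them, the three forming and breaking bonds have made 63% of their change in bond order on average. Regarding where that places the saddle point, the blind forecast that the transition state would be central does not hold: this is a late transition state.

B: Now the energies. What does the step cost from reactant to products?

A: The two sides differ by a reaction energy that comes to 34.5 kcal/mol.

B: And the way back?

A: For adding the hydrogen molecule to the diene again there is a reverse barrier above the separate products that comes to 33.3 kcal/mol.

B: How high is the forward climb?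

A: The calculation gives a barrier of 67.9 kcal/mol above the reactant. On this height, the blind forecast of 68.0 kcal/mol for the barrier was 0.1 kcal/mol too high, which counts as a hit.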